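`Br[C:7]#[N+:4][O-:2].CO/[CH:5]=[CH:1]/[N+](=O)[O-]`

The carbon C7 of `[O-:2][N+:4]#[C:7]Br` bears a bromine atom as its one substituent. As drawn, C7 is triply bonded to N4, which carries a formal positive charge, and N4 is bonded in turn to O2, which carries a formal negative charge. This molecule is thus a nitrile oxide with bromine on its carbon. In `CO/[CH:5]=[CH:1]/[N+](=O)[O-]` the atoms that react are the two carbons of the double bond, C5 and C1. C5 bears a methoxy group and one hydrogen. C1 bears one hydrogen and a nitro group, attached through the nitro nitrogen. The alkene is drawn as the (E) isomer, with the methoxy and nitro groups on opposite sides of the double bond.

Two bonds form in this step, each joining one end of the nitrile oxide to one carbon of the alkene. C7-C1 forms between the carbon bearing bromine and the carbon bearing the nitro group, and O2-C5 forms between the oxide oxygen and the carbon bearing the methoxy group. In the same step, C7-N4 drops to a double bond and C1-C5 drops to a single bond. Every atom of the two reactants is present in the product.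

The product, `CO[C@@H:5]1[O:2][N:4]=[C:7](Br)[C@H:1]1[N+](=O)[O-]`, contains a five-membered ring of one oxygen, one nitrogen and three carbons. The ring atoms in sequence are C5, O2, N4, C7 and C1. Bromine stays on C7, now a ring carbon double-bonded to N4. The nitro group stays on C1, which lies between C7 and C5 and keeps its hydrogen. The methoxy group stays on C5, which bears two oxygens, O2 and the methoxy oxygen, as well as its hydrogen. C1 and C5 are drawn as stereocentres, and O2 and N4 carry no formal charge in the product.

A card of this reaction's class is counted over 40 reactions that we have computed ourselves, each with a path that joins its two ends; each is, as drawn, a 1,3-dipolar cycloaddition of a nitrile oxide to an alkene; all of them pair a nitrile oxide with an (E)-1,2-disubstituted alkene, come from parent structures in which the group on the nitrile oxide's carbon and the (E) group on the beta carbon of the nitroalkene are varied, and have 10 to 12 non-hydrogen atoms in all. At ωB97M-V/def2-TZVP//B3LYP-D3(BJ)/def2-SVP in the gas phase, all energies are electronic; a barrier counts from the separated molecules. The card's barriers have a median of 12.3 kcal/mol; eight of ten lie between 8.7 kcal/mol and 15.9 kcal/mol. Tried on its own members, each left out in turn, the median of the others misses the calculated barrier by 3.2 kcal/mol on the mean; 22% of these estimates lie within two kcal/mol. The card's estimate for this reaction, made without it, comes to 12.8 kcal/mol. Computed for this reaction itself, the barrier is 9.6 kcal/mol. Among the card's barriers this one lies inside the span that holds eight of ten. At 3.2 kcal/mol too high, the estimate's miss is about as large as the card's mean error of 3.2 kcal/mol. At the saddle point, C7-C1: between 2.09 Å and 2.25 Å in eight of ten of the card's reactions, 2.19 Å by the card's estimate, 2.24 Å in the calculation; O2-C5: between 2.24 Å and 2.38 Å in eight of ten of the card's reactions, 2.31 Å by the card's estimate, 2.37 Å in the calculation. As judged by how far its bonds have changed, the saddle point is early.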